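Bonds to break in `CC[C@:4]1(c2c(F)c(F)c(F)c(F)c2F)[CH2:1][C:6](=O)[O:2]1>>CC[C:4](c1c(F)c(F)c(F)c(F)c1F)=[CH2:1].O=[C:6]=[O:2]`: C1-C6 and C4-O2. As drawn, from left to right, this step is a loss of carbon dioxide from a beta-lactone ([2+2] cycloreversion to an alkene).

Now the account, atom by atom, for when I come back to this. The reactant `CC[C@:4]1(c2c(F)c(F)c(F)c(F)c2F)[CH2:1][C:6](=O)[O:2]1` holds a four-membered ring. Going round it: C4, C1, C6, O2, and back to C4. C1-C6 and C4-O2 sit opposite each other in that ring, so breaking both cuts the molecule into two fragments. The other two ring bonds survive as links and change in order: C1-C4 rises to a double bond, and O2-C6 rises to a double bond. Nothing forms between atoms that were apart in the reactant, and no hydrogen moves. Neither side carries a formal charge.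

What each ring atom bears, as drawn. C4 is the substituted carbon: it holds the ring oxygen O2, the methylene C1, an ethyl group and a pentafluorophenyl group. Those are four different neighbours, and C4 is drawn as a stereocentre. The aryl ring is a six-membered carbon ring with a fluorine on each of its five free positions, which puts two ortho fluorines right next to the carbon attached to C4. C1 is a bare methylene, with two hydrogens and no substituent, bonded to C4 and C6. C6 is the carbonyl carbon of the ring ester: it has a double bond to an unlabelled oxygen, and its other two neighbours are C1 and O2. O2 is the ring oxygen, bonded to C4 and C6.

Then the two products. The alkene `[CH2:1]=[C:4](CC)c1c(F)c(F)c(F)c(F)c1F` has C4 doubly bonded to C1, and C1 is now a terminal methylene end. C4 still carries the ethyl and pentafluorophenyl groups, both on the same alkene carbon, and the stereo mark is gone. The other fragment is carbon dioxide, `O=[C:6]=[O:2]`: C6 in the middle, with O2 on one side and the former carbonyl oxygen on the other. Two molecules come out of one.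

A bond's progress is the share made of its change in Wiberg bond order from end to end of the path; the energies, electronic, in the gas phase, at B3LYP-D3(BJ)/def2-SVP, count from the minimum at the reactant end of the path. The barrier comes to 30.6 kcal/mol, the reaction energy to -18.8 kcal/mol. The saddle point has C1-C6 at 1.71 Å (bond order 0.65) and C4-O2 at 2.26 Å (bond order 0.15). There the two breaking bonds have come 57% of their way on the mean; in its class, 142 steps computed alike, the median is 59% and eight of ten lie between 57% and 60%: this step lies at the lower edge of that span. Of these steps the half with a reaction energy of -14.7 kcal/mol or under has its saddle points at a median of 59%, the other half at 59%: in this class the two halves do not part clearly; this step is of the more downhill half. Its class beside two others computed alike, in the order of their median reaction energies; each gives that median and the median of how far the bonds have come at the saddle points: 118 steps of the kind a 1,3-dipolar cycloaddition of a nitrile oxide to an alkyne: -76.2 kcal/mol, 18%; this step's own class, 142 steps: -14.7 kcal/mol, 59%; 32 steps of the kind a [2+2] cycloreversion of a cyclobutanone to a ketene and an alkene: +22.7 kcal/mol, 52%. Of every 100 steps of this step's class 0 have the bond in C1-C6's place further along at the saddle point, 98 the one in C4-O2's place, and in 2 the two are level or no call can be made; in this step C4-O2 is the further along. With the geometries unchanged, a better level, ωB97M-V/def2-TZVP, gives this step a barrier of 37.9 kcal/mol.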